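Look at the board, everyone, and read this step from left to right: `COC(=O)[C@@H]1[C@@H]([N+](=O)[O-])[C@H:5]2[CH:4]=[CH:2][C@@H:7]1[C:8](=O)[O:6]2>>O=[C:8]=[O:6].COC(=O)[C@@H]1[C@@H]([N+](=O)[O-])[CH:5]=[CH:4][CH:2]=[CH:7]1`

Which bonds have to be made and broken? Two bonds have to break, C7-C8 and C5-O6, and no bond forms between atoms that stand apart on the left. You can see the bridge in the drawing: C5 carries O6, C7 carries C8, and C8 and O6 leave as one molecule. What about the bonds that stay? Each of these is drawn differently on the two sides. O6-C8 rises to a double bond, and you find carbon dioxide on the right. In the six-membered carbon ring, C7-C2 rises to a double bond and C4-C5 rises to a double bond, while C2-C4 drops to a single bond. The ester group and the nitro group stay on their two ring carbons throughout. The step drawn here, read from left to right, is a retro-Diels-Alder loss of carbon dioxide from the bicyclic adduct of a 2-pyrone and an alkene.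

The saddle point and the minima on both sides were optimised at B3LYP-D3(BJ)/def2-SVP, and every other level here is a single point on those geometries. How high is the barrier at each level, for this one saddle point? And on which side of zero does each reaction energy fall?

What follows is electronic energy at B3LYP-D3(BJ)/def2-SVP in the gas phase, with each barrier counted from the reactant at its lowest located minimum, wherever nothing else is named. The calculation at the level of the geometries has a 32.0 kcal/mol barrier at B3LYP-D3(BJ)/def2-SVP in the gas phase, in electronic energy, above the reactant at its lowest located minimum. Now swap functional and basis set at once, and you get a 41.8 kcal/mol barrier at M06-2X/6-31G(d)//B3LYP-D3(BJ)/def2-SVP in the gas phase, in electronic energy, above the reactant at its lowest located minimum. Swap both again, and on those same geometries you get a 39.8 kcal/mol barrier at ωB97X-D/def2-SVP//B3LYP-D3(BJ)/def2-SVP in the gas phase, in electronic energy, above the reactant at its lowest located minimum. Keep that functional, take the other basis set, and you have a 37.7 kcal/mol barrier at ωB97X-D/def2-TZVP//B3LYP-D3(BJ)/def2-SVP in the gas phase, in electronic energy, above the reactant at its lowest located minimum.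

Now the far end of the path, with carbon dioxide and the ring with its two double bonds as separate molecules. The level of the geometries gives a -4.9 kcal/mol reaction energy at B3LYP-D3(BJ)/def2-SVP in the gas phase, in electronic energy, between the separate, relaxed molecules of the two sides. In the same order, the first of the other levels gives a 1.2 kcal/mol reaction energy at M06-2X/6-31G(d)//B3LYP-D3(BJ)/def2-SVP in the gas phase, in electronic energy, between the separate, relaxed molecules of the two sides. The second gives a -1.5 kcal/mol reaction energy at ωB97X-D/def2-SVP//B3LYP-D3(BJ)/def2-SVP in the gas phase, in electronic energy, between the separate, relaxed molecules of the two sides, and the third gives a -7.6 kcal/mol reaction energy at ωB97X-D/def2-TZVP//B3LYP-D3(BJ)/def2-SVP in the gas phase, in electronic energy, between the separate, relaxed molecules of the two sides.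

Back to the barrier, then: how far does each single point stand from the level of the geometries? For the first one, set against B3LYP-D3(BJ)/def2-SVP, M06-2X/6-31G(d)//B3LYP-D3(BJ)/def2-SVP raises the barrier, counted from the reactant at its lowest located minimum, by 9.8 kcal/mol; both barriers are in electronic energy in the gas phase. For the second, set against B3LYP-D3(BJ)/def2-SVP, ωB97X-D/def2-SVP//B3LYP-D3(BJ)/def2-SVP raises the barrier, counted from the reactant at its lowest located minimum, by 7.8 kcal/mol; both barriers are in electronic energy in the gas phase. And for the third, set against B3LYP-D3(BJ)/def2-SVP, ωB97X-D/def2-TZVP//B3LYP-D3(BJ)/def2-SVP raises the barrier, counted from the reactant at its lowest located minimum, by 5.7 kcal/mol; both barriers are in electronic energy in the gas phase.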